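`COc1ccc(-[n:5]2[n:3][cH:8][n:1][n:6]2)cc1`

A tetrazole ring bears a phenyl ring on N5, and that phenyl ring carries a methoxy group para to N5. N5 has N3 and N6 as ring neighbours; C8, the only ring carbon, carries a hydrogen and stands between N3 and N1, and N1 is bonded to N6. The step as drawn is `COc1ccc(-[n:5]2[n:3][cH:8][n:1][n:6]2)cc1>>COc1ccc([N-:5][N+:3]#[CH:8])cc1.[N:1]#[N:6]`. Read from the two sides, C8-N1 breaks and N5-N6 breaks, so N1 and N6 leave as a molecule of their own, with N1-N6 now a triple bond. The remaining chain of N5, N3 and C8 stays on the phenyl ring, drawn with a formal negative charge on N5, a formal positive charge on N3 and a triple bond between N3 and C8. The step drawn here, read from left to right, is a loss of dinitrogen from a 2-substituted tetrazole to a nitrile imine.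

The saddle point and the minima on both sides were optimised at B3LYP-D3(BJ)/def2-SVP, and every other level named below is a single point on those geometries. How high does the saddle point stand above the tetrazole, and how far does that number differ from level to level? Here the level is B3LYP-D3(BJ)/def2-SVP in the gas phase, energies are told in electronic energy and a barrier is measured from the reactant at its lowest located minimum, save where something else is named. For the passage over the saddle point, the calculation finds a 41.2 kcal/mol barrier in electronic energy above the reactant at its lowest located minimum at B3LYP-D3(BJ)/def2-SVP in the gas phase. Changing the basis set and keeping the functional gives a 37.9 kcal/mol barrier in electronic energy above the reactant at its lowest located minimum at B3LYP-D3(BJ)/def2-TZVP//B3LYP-D3(BJ)/def2-SVP in the gas phase. Keeping that basis set and changing the functional gives a 48.3 kcal/mol barrier in electronic energy above the reactant at its lowest located minimum at M06-2X/def2-TZVP//B3LYP-D3(BJ)/def2-SVP in the gas phase.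

Now the far end of the path, where the two molecules have separated. For this pair the geometry's own level has a reaction energy that comes to 22.2 kcal/mol in electronic energy between the separate, relaxed molecules of the two sides at B3LYP-D3(BJ)/def2-SVP in the gas phase. The single point with the other basis set yields a reaction energy that comes to 15.6 kcal/mol in electronic energy between the separate, relaxed molecules of the two sides at B3LYP-D3(BJ)/def2-TZVP//B3LYP-D3(BJ)/def2-SVP in the gas phase. The single point with the other functional yields a reaction energy that comes to 19.7 kcal/mol in electronic energy between the separate, relaxed molecules of the two sides at M06-2X/def2-TZVP//B3LYP-D3(BJ)/def2-SVP in the gas phase.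

How far does each single-point barrier stand from the barrier on which the geometries were found? The change of basis set comes first: with B3LYP-D3(BJ)/def2-SVP as the reference, B3LYP-D3(BJ)/def2-TZVP//B3LYP-D3(BJ)/def2-SVP gives a barrier, counted from the reactant at its lowest located minimum, that is 3.3 kcal/mol lower, in electronic energy in the gas phase. The change of functional comes next: with B3LYP-D3(BJ)/def2-SVP as the reference, M06-2X/def2-TZVP//B3LYP-D3(BJ)/def2-SVP gives a barrier, counted from the reactant at its lowest located minimum, that is 7.1 kcal/mol higher, in electronic energy in the gas phase.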